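What can be trusted before any calculation is the drawing, so begin there. In `CC[C:1]#[N+:5][O-:9]` an ethyl group stands on C1, and C1 is joined through N5 to O9, which bears the formal negative charge. In `C[C:3](C1CC1)=[CH2:8]` the double bond runs between C3 and C8: C8 is a bare methylene end, and C3 carries a methyl group and a cyclopropyl group.

Which atoms of one molecule meet which atoms of the other? The drawing allows two answers. On the substituted carbon at oxygen path, `CC[C:1]#[N+:5][O-:9].C[C:3](C1CC1)=[CH2:8]>>CC[C:1]1=[N:5][O:9][C@@:3](C)(C2CC2)[CH2:8]1`, C1-C8 forms and O9-C3 forms. On the substituted carbon at carbon path, `CC[C:1]#[N+:5][O-:9].C[C:3](C1CC1)=[CH2:8]>>CC[C:1]1=[N:5][O:9][CH2:8][C@:3]1(C)C1CC1`, C1-C3 forms and O9-C8 forms. Both products hold a ring of five atoms, and in each the bond between C3 and C8 drops to a single bond and the triple bond between C1 and N5 drops to a double bond. C3 keeps its methyl and cyclopropyl groups on either path. Its ring neighbours are O9 and C8 in `CC[C:1]1=[N:5][O:9][C@@:3](C)(C2CC2)[CH2:8]1`, and they are C1 and C8 in `CCC1=NOC[C@]1(C)C1CC1`.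

Does the drawing say which of the two paths has the lower barrier? It says what must change and stops there. Anything added at this stage is a claim that still needs numbers.

The forecaster reasoned that the cyclopropyl group on C3 would support partial positive character there once O9 bonds to it. It argued that the ethyl-bearing C1 would be a poor partner for C3. It also reasoned that the small oxygen end would tolerate that carbon far better. The forecaster judged that both effects would point the same way. The forecaster expected that the substituted carbon at oxygen path would have the lower barrier. It reasoned that two groups on C3 would make the gap wider than for an alkene with one substituent.

Any energy needs its terms fixed first: unless the sentence names something else, read every energy as electronic energy at ωB97M-V/def2-TZVP on geometries from B3LYP-D3(BJ)/def2-SVP in the gas phase and every barrier as measured from the separated molecules. Now the two barriers. The blind forecast that the substituted carbon at oxygen path would have the lower barrier holds: the barrier in electronic energy above the separated molecules at ωB97M-V/def2-TZVP//B3LYP-D3(BJ)/def2-SVP in the gas phase on the substituted carbon at carbon path, 17.3 kcal/mol, is higher than that on the substituted carbon at oxygen path, 12.9 kcal/mol. The blind forecast of 4.5 kcal/mol for the gap by which the substituted carbon at oxygen path would lie below the other, both barriers taken in electronic energy above the separated molecules at ωB97M-V/def2-TZVP//B3LYP-D3(BJ)/def2-SVP in the gas phase, came out 0.1 kcal/mol too large, which counts as a hit.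

Two barriers are still only two heights. What do the saddle points behind them look like? At each one the reacting atoms form a ring of five atoms, and the next thing to ask is how long the forming bonds are there. The optimised structures have C1-C8 at 2.20 Å and O9-C3 at 2.44 Å at the transition state of the substituted carbon at oxygen path, beside C1-C3 at 2.21 Å and O9-C8 at 2.27 Å at the transition state of the substituted carbon at carbon path.

Lengths leave open how much bonding has taken place. That needs a second scale: the bond orders are of Wiberg's kind, in the IAO basis, at B3LYP-D3(BJ)/def2-SVP. On that scale, the mean share of their change in bond order that the two forming bonds have made at the transition state of the substituted carbon at carbon path, 29%, and that at the transition state of the substituted carbon at oxygen path, 24%, are about the same. How evenly do the two forming bonds move on each path? The synchronicity at the transition state of the substituted carbon at carbon path, 0.92, is larger than that at the transition state of the substituted carbon at oxygen path, 0.80. And where does each saddle point stand along its path? The transition state is early in both paths.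

With those structures in view, the two heights can be set side by side once more. The substituted carbon at oxygen path is favoured over the substituted carbon at carbon path, of the paths computed, and the barrier in electronic energy above the separated molecules at ωB97M-V/def2-TZVP//B3LYP-D3(BJ)/def2-SVP in the gas phase of the substituted carbon at oxygen path lies 4.4 kcal/mol below that of the substituted carbon at carbon path.

What of the two ring products themselves? Their energies come from the relaxed molecules: the reaction energy in electronic energy between the separate, relaxed molecules of the two sides at ωB97M-V/def2-TZVP//B3LYP-D3(BJ)/def2-SVP in the gas phase on the substituted carbon at carbon path, -46.6 kcal/mol, is higher than that on the substituted carbon at oxygen path, -52.5 kcal/mol.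

A sceptic has one question left, and it concerns the method that produced the geometries. The barrier in electronic energy above the separated molecules at B3LYP-D3(BJ)/def2-SVP in the gas phase on the substituted carbon at oxygen path, 8.1 kcal/mol, is lower than that on the substituted carbon at carbon path, 12.7 kcal/mol.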